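Let us begin with what the forecaster could see. It could see the structures on our board and the list of bonds that change, along with the level and the medium; it could see no number of the calculation.

We draw the same thing here: `C[C:4](N)([CH:1]=[C:7]=[O:5])[CH3:8]>>[O+:5]#[C-:7].C/[C:4](N)=[CH:1]\[CH3:8]`.

Let us read it atom by atom. C4 is a quaternary carbon: it carries an amino group, a plain methyl group, the methyl carbon C8 and C1. C1 carries one hydrogen and is doubly bonded to C7, and C7 is doubly bonded to O5, which gives a cumulated chain of three atoms ending in oxygen. On the right of the arrow we find carbon monoxide, made of C7 and O5, and a molecule whose double bond joins C4 and C1, with the amino group on C4 and C8 now on C1. One bond forms and two break: C8-C1 forms, C1-C7 breaks and C4-C8 breaks. C4-C1 rises to a double bond, and C7-O5 rises to a triple bond.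

From these structures the forecaster reasoned that C4 should take on cationic character as it gives up C8. It reasoned that the lone pair of the amino group should ease the methyl migration. The forecaster judged that cleaving a cumulated carbon-carbon double bond while moving a methyl group should still be costly. The forecaster thought the barrier would come from that balance of cost and help. The forecaster expected C1-C7 to be heavily elongated at the saddle point. C4-C8 should be stretched as well, with C8 bridging between C4 and C1. With that much reorganisation the transition state should resemble the products, and the forecaster concluded that it would be late.

Now the calculation, and a word on its terms: what follows is electronic energy at ωB97M-V/def2-TZVP on geometries from B3LYP-D3(BJ)/def2-SVP in the gas phase wherever nothing else is named, with each barrier counted from the minimum at the reactant end of the path. How many stages do we draw on the board? The path runs in one stage. How high is the climb? The calculation puts it at an 82.6 kcal/mol barrier in electronic energy above the minimum at the reactant end of the path at ωB97M-V/def2-TZVP//B3LYP-D3(BJ)/def2-SVP in the gas phase. The blind forecast of 47.0 kcal/mol for the barrier in electronic energy above the minimum at the reactant end of the path at ωB97M-V/def2-TZVP//B3LYP-D3(BJ)/def2-SVP in the gas phase was 35.6 kcal/mol too low. The step as a whole comes with a reaction energy of -2.7 kcal/mol in electronic energy between the minima at the two ends of the path at ωB97M-V/def2-TZVP//B3LYP-D3(BJ)/def2-SVP in the gas phase.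

What happens to the bond between C1 and C7? Here the computed structures give a C1-C7 distance of 1.32 Å at the reactant end of the path and a C1-C7 distance of 1.50 Å at the transition state. The forecast of 2.10 Å for C1-C7 was 0.60 Å too long.

And the bond that C8 has to give up? The same two structures give a C4-C8 distance of 1.54 Å at the reactant end of the path and a C4-C8 distance of 1.98 Å at the transition state. The forecast of 1.95 Å for C4-C8 was 0.03 Å too short, which counts as a hit. For the bond that C8 makes, the geometry shows a C8-C1 distance of 1.83 Å and a C8-C1 distance of 1.50 Å at the product end of the path.

We want a measure of how far each bond has come, and here the bond orders are of Wiberg's kind, in the IAO basis and the charges are IAO charges, at B3LYP-D3(BJ)/def2-SVP. Across the three bonds that form or break, the calculation has a bond order of 0.51 for C8-C1 at the transition state, a bond order of 1.20 for C1-C7 and a bond order of 0.43 for C4-C8. The two remaining bonds on our list show a bond order of 1.92 for C7-O5 and a bond order of 1.09 for C4-C1. For the carbon that departs, we write down C7 with a charge of 0.41 e at the reactant end of the path and C7 with a charge of 0.03 e at the transition state. Its neighbour goes beside it on the board, C1 with a charge of -0.37 e at the reactant end of the path and C1 with a charge of -0.16 e at the transition state.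

How far has each bond come along its way? C8-C1 has made 48% of its change in bond order, and C1-C7 has made 31% of its change in bond order. C4-C8 has made 57% of its change in bond order, and on average the three forming and breaking bonds stand at 46% of their change in bond order. The blind forecast that the transition state would be late does not hold: the saddle point is central.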